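I start with what is drawn. The reactant is `[H]/[N:1]=[N:9]/[CH:2](C(O)(O)O)[OH:5]`. C2 is the crowded centre of the story: it carries the hydrogen H2, the hydroxyl oxygen O5 with its hydrogen H5, a carbon bearing three hydroxyl groups, and the nitrogen N9. N9 is doubly bonded to N1, and N1 holds one hydrogen of its own.

The product is `OC(O)(O)[C:2]([NH:9][NH2:1])=[O:5]`. I compare atom by atom. H2 has left carbon, so C2-H2 breaks. It now sits on nitrogen, so N9-H2 forms. H5 has left oxygen, so O5-H5 breaks. It ends on the terminal nitrogen, so N1-H5 forms. Two hydrogens move, both onto the nitrogen pair. What remains adjusts around them. C2-O5 rises to a double bond. N9-N1 drops to a single bond. The carbon with three hydroxyl groups is the same on both sides, a bystander next to C2.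

I note the shape at the saddle point. The reacting atoms there form a ring of six atoms.

Now the questions. How high is the barrier for moving both hydrogens in the same step? And how does that number move when the energy is taken at other levels? I need a convention before any energy: the level is B3LYP-D3(BJ)/def2-SVP in the gas phase and the energies are given in electronic energy, unless something else is named; a barrier is counted from the minimum at the reactant end of the path.

I take the barriers one level after another. For the geometry's own level the calculation gives a barrier of 31.8 kcal/mol in electronic energy above the minimum at the reactant end of the path at B3LYP-D3(BJ)/def2-SVP in the gas phase. I strip the dispersion term, and the calculation gives a barrier of 31.2 kcal/mol in electronic energy above the minimum at the reactant end of the path at B3LYP/def2-SVP//B3LYP-D3(BJ)/def2-SVP in the gas phase. Then the third level, where the calculation gives a barrier of 36.2 kcal/mol in electronic energy above the minimum at the reactant end of the path at ωB97M-V/def2-TZVP//B3LYP-D3(BJ)/def2-SVP in the gas phase.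

Next the reaction energies, in the same order. The calculation gives a -26.3 kcal/mol reaction energy in electronic energy between the minima at the two ends of the path at B3LYP-D3(BJ)/def2-SVP in the gas phase. Next comes a -26.7 kcal/mol reaction energy in electronic energy between the minima at the two ends of the path at B3LYP/def2-SVP//B3LYP-D3(BJ)/def2-SVP in the gas phase. The third level yields a -23.5 kcal/mol reaction energy in electronic energy between the minima at the two ends of the path at ωB97M-V/def2-TZVP//B3LYP-D3(BJ)/def2-SVP in the gas phase.

Only now the shifts of the barrier. By the calculation, at B3LYP-D3(BJ)/def2-SVP, in electronic energy, the D3(BJ) dispersion term moves the barrier, counted from the minimum at the reactant end of the path, by 0.6 kcal/mol, which counts as about the same. As for the third level, going from B3LYP-D3(BJ)/def2-SVP to ωB97M-V/def2-TZVP//B3LYP-D3(BJ)/def2-SVP, in electronic energy in the gas phase, raises the barrier, counted from the minimum at the reactant end of the path, by 4.5 kcal/mol.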